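On the board we put `C[NH:4][NH:9][C:10](C)(O)[CH3:5]>>C/[N:4]=[NH+:9]\[C-:10](C)O.[CH4:5]`, the first reaction, and beside it `C=[C:1]([C:7]#N)[CH:2](N)[NH2:13]>>C=[C:1]=[CH:2]N.N#[C:7][NH2:13]`, the second reaction. Of the methane loss from the hydroxy hydrazine and the cyanamide loss from the cyano diamine, which has the higher barrier in electronic energy, and which has the higher barrier in free energy?

We begin with the left side of the first reaction, `C[NH:4][NH:9][C:10](C)(O)[CH3:5]`, and walk along it atom by atom. A methyl group sits on N4. N4 also carries H4 and is joined by a single bond to N9. N9 carries one hydrogen of its own and is joined to C10. C10 has four neighbours and no hydrogen: N9, a hydroxyl group, an unlabelled methyl group, and the methyl carbon C5. What we are looking at, then, is a hydrazine with a methyl group on one nitrogen and, on the other nitrogen, a carbon bearing a hydroxyl group and two methyl groups. We count seven heavy atoms: four carbons, two nitrogens and one oxygen. Every bond in the drawing is a single bond, and no atom carries a formal charge.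

Now the right side, `C/[N:4]=[NH+:9]\[C-:10](C)O` and `[CH4:5]`. The small fragment is methane, built from C5, its three hydrogens and H4. Three bonds change partners in the same step. N4-H4 breaks. C10-C5 breaks. C5-H4 forms. The hydrogen H4 starts on a nitrogen and ends on a carbon. The other fragment holds the remaining six heavy atoms. N4 now has two neighbours, the methyl group and N9, and the two nitrogens are drawn with a double bond between them. N9 keeps its hydrogen and carries a formal plus charge. C10 has three neighbours left, N9, the hydroxyl group and the unlabelled methyl group, and it carries a formal minus charge. The fragment as a whole is neutral, with its plus and its minus on neighbouring atoms. N9 and C10 are joined by a single line on both sides of the drawing. New at the end are a double bond between two nitrogens, a pair of formal charges, and a molecule of methane.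

The second reaction's left side is `C=[C:1]([C:7]#N)[CH:2](N)[NH2:13]`. C1 has three neighbours: a terminal methylene carbon joined by a double bond, the cyano carbon C7, and C2. C2 carries one hydrogen and two amino groups. One amino nitrogen is N13; the other stays unlabelled. The molecule is an alkene with a cyano group on its inner carbon and, on that same carbon, a neighbour bearing two amino groups. Here too we count seven heavy atoms, this time four carbons and three nitrogens. One double bond and one triple bond stand in the drawing, and again no atom carries a formal charge.

On the right stand `C=[C:1]=[CH:2]N` and `N#[C:7][NH2:13]`. C1-C7 breaks, and the cyano group leaves C1. C2-N13 breaks, and the amino group leaves C2. N13-C7 forms, and the cyano carbon now holds that amino nitrogen with its two hydrogens. The fragment built from C7, its cyano nitrogen and N13 is cyanamide. C2-C1 rises to a double bond. C1 now sits between two double bonds, one to the methylene carbon and one to C2, and that fragment is an allene. C2 keeps its hydrogen and its unlabelled amino group. The triple bond of the cyano group stands on both sides of the drawing, and neither product carries a formal charge. At the saddle point of the second reaction the calculation has the reacting atoms in a ring of four atoms, and the changing bonds tell us which ones: C1, C2, N13 and C7.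

Now we hold the two drawings side by side. Each starts from one molecule of seven heavy atoms and ends as two molecules. In each, two bonds break and one bond forms, and the new bond lies inside the fragment that leaves. Each has a chain of four heavy atoms at its centre. In the methane loss the chain runs N4, N9, C10, C5. In the cyanamide loss it runs N13, C2, C1, C7, and the new bond joins the two ends of that chain. In the methane loss the new bond joins one chain end, C5, to H4, which hangs on the other chain end. The atom that changes partners is a hydrogen in one drawing and an amino nitrogen in the other. The hydroxyl group appears in the first reaction alone; the cyano group and the carbon-carbon double bond of the starting molecule appear in the second reaction alone. The first reaction starts with single bonds throughout and ends with one double bond in the drawing. The second reaction starts with one double bond and one triple bond and ends with two double bonds and one triple bond. Formal charges appear on the right of the first reaction alone.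

Counting along the changing bonds of both drawings, one or more of the bonds that form or break in the first reaction end at a hydrogen atom, in the second reaction none does; both start from one molecule and end as more than one; the two are paired because their electronic barriers lie within 5.0 kcal/mol, their heavy atoms within three, they share no molecule and are not of one class.

The level is ωB97M-V/def2-TZVP on geometries from B3LYP-D3(BJ)/def2-SVP in the gas phase throughout; each barrier is counted from the minimum at the reactant end of the path. A frequency calculation at B3LYP-D3(BJ)/def2-SVP gives the zero-point and thermal terms; the temperature is 298.15 K. From electronic energy to free energy, the first reaction's barrier in kcal/mol reads 72.6 (electronic energy), 66.9 (zero-point energy added), 67.2 (enthalpy), 66.4 (free energy, harmonic, 1 atm), 66.3 (free energy, low modes after Grimme, 1 M). From electronic energy to free energy, the second reaction's barrier in kcal/mol reads 70.3 (electronic energy), 67.9 (zero-point energy added), 67.7 (enthalpy), 68.0 (free energy, harmonic, 1 atm), 68.1 (free energy, low modes after Grimme, 1 M).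

Each drawing has one molecule on its left side. From 1 atm to 1 M neither free-energy barrier moves: in each reaction one species becomes one saddle point. What is left of the last step once the standard state is set aside, -0.1 in the first reaction and +0.1 kcal/mol in the second, is the low modes' treatment after Grimme.

The first reaction's barrier is the higher by 2.3 kcal/mol in electronic energy and the lower by 1.8 kcal/mol in free energy (low modes after Grimme, 1 M): the two have changed places. Zero-point energy gives -3.3, the step to enthalpy +0.5, the step to free energy -1.1 and the last step -0.2 kcal/mol to the first reaction's barrier less the second's: in sum -4.1 kcal/mol, from +2.3 kcal/mol in electronic energy to -1.8 kcal/mol in free energy (low modes after Grimme, 1 M); a plus raises the first reaction's barrier against the second's. No other step moves the gap as far as zero-point energy does; that step leads in 81 of every 100 pairs of this kind (a hydrogen at the changing bonds in one reaction alone; both from one molecule to more than one) drawn as this one is, computed alike, in which one step leads at all. Adding zero-point energy moves the first reaction's barrier by -5.7 and the second reaction's by -2.4 kcal/mol: the first reaction's step is the lower by 3.3 kcal/mol.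

N4-H4 sits on the nitrogen that carries the methyl group, at the end of the chain opposite C5. The first reaction has twelve modes above 2,500 cm-1 in the reactant and eleven at the saddle point; the second has seven and seven; in both the first count equals the number of bonds to hydrogen atoms; the first reaction has one such mode fewer at its saddle point and one bond to hydrogen that breaks, N4-H4; the second reaction has none fewer and none that breaks. Taking the bonds to hydrogen on one side of the board and everything else on the other, the modes above 2,500 cm-1 move the first reaction's barrier by -5.3 and the second's by +0.2 kcal/mol: the first reaction's part is the lower by 5.5 kcal/mol; all other modes together move the first's by -0.4 and the second's by -2.6 kcal/mol. Set the methane loss beside the cyanamide loss, and in this pair, as in 82 of 100 of its kind, the lower zero-point step is that of the reaction with a hydrogen among the atoms whose bonds form or break; here every pair of the kind is counted, whichever step leads, and only the two zero-point steps are compared. The modes above 2,500 cm-1 are the stretches of the bonds to hydrogen; in the first reaction the hydrogen whose bond breaks has no such stretch at the saddle point, and that stretch's zero-point energy comes off the barrier; of the 5.5 kcal/mol that the modes above 2,500 cm-1 put between the two zero-point steps, all other modes together take back 2.2 kcal/mol.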